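`COC(=O)O[C:6]1=[C:9](C(=O)OC)[C:10](=[O:4])[C:5](=[O:2])[O:8]1`

A methyl carbonate group sits on C6, bonded through one of its oxygens, and a methyl ester sits on C9, with a double bond drawn between these two ring carbons: `COC(=O)O[C:6]1=[C:9](C(=O)OC)[C:10](=[O:4])[C:5](=[O:2])[O:8]1>>COC(=O)O[C:6]([C:9](C(=O)OC)=[C:10]=[O:4])=[O:8].[C-:5]#[O+:2]`. The step drawn here, read from left to right, is a loss of carbon monoxide from a furan-2,3-dione to an alpha-oxoketene.

The reactant is a five-membered ring of four carbons and one oxygen. The ring oxygen O8 joins C6 to C5, and C5 carries O2 as its carbonyl oxygen, which makes C5 the carbonyl carbon of a cyclic ester. C10 carries O4 as a ketone carbonyl, and the two carbonyl carbons C5 and C10 are bonded directly to each other.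

Two molecules stand on the product side. One is carbon monoxide, `[C-:5]#[O+:2]`, built from C5 and O2. The other, `COC(=O)OC(=O)C(=C=O)C(=O)OC`, is an open chain that holds every remaining heavy atom of the reactant.

Two bonds break, O8-C5 and C5-C10, and these are the two bonds that tie C5 into the ring. No new bond joins atoms that stood apart in the reactant: what is new on the product side lies in bonds already present. C6-O8 rises to a double bond, and O8 becomes a carbonyl oxygen on C6. C9-C6 drops to a single bond. C10-C9 rises to a double bond, and C9, C10 and O4 make up the ketene unit. C5-O2, drawn double in the reactant, is drawn triple in carbon monoxide, with a formal negative charge on C5 and a formal positive charge on O2.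

In this class one molecule becomes two; the level is B3LYP-D3(BJ)/def2-SVP in the gas phase, for geometries and harmonic frequencies too; a reaction energy here is the product side's energy less the reactant side's, taken between the separate, relaxed molecules of the two sides; free energies are for ideal gases at 298.15 K, each species at 1 atm. In electronic energy the reaction energy is 12.5 kcal/mol, in free energy -2.5 kcal/mol: this step's correction comes to -15.0 kcal/mol. By itself the entropy term is -12.5 kcal/mol: each of the two products has translation and rotation of its own, where the one reactant had a single share; the remaining -2.5 kcal/mol of the correction comes from zero-point energy and thermal enthalpy. For the 8,144 computed steps of whatever class in which one molecule becomes two, the largest with 24 non-hydrogen atoms, -15.1 kcal/mol is the median correction, and from -17.1 kcal/mol to -13.3 kcal/mol lie four in five; where no class is known, take 15.1 kcal/mol off the electronic reaction energy and keep a margin of 2.0 kcal/mol. The margin is too narrow for some kinds of splitting, though, which take off about 18 kcal/mol. Counting this class alone, 350 steps give a median correction of -15.7 kcal/mol, four in five between -16.2 kcal/mol and -14.9 kcal/mol; this step's own correction lies inside that range. The class's rule gives a further step's reaction energy in free energy as its electronic reaction energy less 15.7 kcal/mol, give or take 0.8 kcal/mol (how far that range reaches from its median); both margins are on the correction between the two kinds of energy, neither on the level's own error. The coarser rule, worked on this step, gives -2.6 kcal/mol where the calculation has -2.5 kcal/mol: 0.1 kcal/mol apart, inside the coarser rule's margin of 2.0 kcal/mol. With the class's median instead, 12.5 kcal/mol less 15.7 kcal/mol makes -3.2 kcal/mol, 0.7 kcal/mol away from the computed -2.5 kcal/mol, inside the class's margin of 0.8 kcal/mol; on this step the rule by the count of molecules is the closer of the two.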